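`C1CC([C:8]2=[CH:7][C:3](=[O:10])[C:6](=[O:1])[O:5]2)C1>>C1CC([C:8]([CH:7]=[C:3]=[O:10])=[O:5])C1.[C-:6]#[O+:1]`

`FC(F)[C:8]1=[CH:7][C:3](=[O:10])[C:6](=[O:1])[O:5]1>>FC(F)[C:8]([CH:7]=[C:3]=[O:10])=[O:5].[C-:6]#[O+:1]`

As drawn, from left to right, either reaction is a loss of carbon monoxide from a furan-2,3-dione to an alpha-oxoketene.

What stays the same in the cyclobutyl member and the difluoromethyl member is the whole reacting core. Each starts from a five-membered ring of four carbons and one oxygen. The ring runs through O5, C6, C3, C7 and C8: C6 carries O1 as a carbonyl, C3 carries O10 as a carbonyl, and C7 and C8 share the ring's carbon-carbon double bond. In both reactions two bonds break, O5-C6 and C6-C3, and no new bond forms. The ring opens and C6 departs with O1. In the remaining chain, O5-C8 rises to a double bond, C7-C8 drops to a single bond and C3-C7 rises to a double bond; in the departing fragment, C6-O1 rises to a triple bond. The one change between the members is the group on C8. The cyclobutyl group is a four-membered carbon ring joined through one of its carbons; the difluoromethyl group is a single carbon bearing two fluorines and one hydrogen. C8 keeps all its neighbours and stands next to O5, an atom that loses a bond. The products are carbon monoxide, from C6 and O1, and an open-chain ketene with that group on the ketone carbon C8.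

Every barrier below is an electronic energy in the gas phase; no lower barrier is named where the two lie within 1.0 kcal/mol; both levels are asked on one set of geometries, optimised at B3LYP-D3(BJ)/def2-SVP; the two barriers have one kind of zero: the reactant at its lowest located minimum.

The barriers at B3LYP-D3(BJ)/def2-SVP are 29.8 kcal/mol for the cyclobutyl member and 23.9 kcal/mol for the difluoromethyl member: the two lie 5.9 kcal/mol apart, and the difluoromethyl member has the lower barrier.

For the cyclobutyl member the barrier at B3LYP-D3(BJ)/def2-TZVP is 26.4 kcal/mol, for the difluoromethyl member it is 20.4 kcal/mol; the difluoromethyl member's is the lower by 6.0 kcal/mol.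

With the change of level the cyclobutyl member's barrier moves by -3.4 kcal/mol and the difluoromethyl member's by -3.5 kcal/mol; taken as the difluoromethyl member's barrier less the cyclobutyl member's, the gap is -5.9 kcal/mol at B3LYP-D3(BJ)/def2-SVP and -6.0 kcal/mol at B3LYP-D3(BJ)/def2-TZVP, a move of 0.1 kcal/mol.

Over 345 counted pairs, made of 238 reactions of this class, the sizes of the moves have these medians: 3.4 kcal/mol for a barrier, 0.2 kcal/mol for a gap; for eight of ten gaps the move is 0.7 kcal/mol or less; of the 196 pairs whose gap is called at B3LYP-D3(BJ)/def2-SVP, the order is kept at B3LYP-D3(BJ)/def2-TZVP by 179, turned round by none and too close to call for 17; the count holds this pair too.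

As for a further pair of this class, the gap at B3LYP-D3(BJ)/def2-TZVP is usually found within 0.7 kcal/mol of the gap at B3LYP-D3(BJ)/def2-SVP; a single barrier is another matter: its median move, 3.4 kcal/mol, is at least twice the gap's, 0.2 kcal/mol; these numbers are on the change of level alone, not on how true either level is.

Here the gap moves by 0.1 kcal/mol and so lies within the 0.7 kcal/mol that eight of ten keep; and the order stands: the lower barrier is the difluoromethyl member's at B3LYP-D3(BJ)/def2-SVP and at B3LYP-D3(BJ)/def2-TZVP.

How often such an estimate holds was counted on some computed cases of the class; for further cases it may hold less often.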